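`[Rh+2:3]<-1<-2<-3<-4([O:2]C(C)=[O:1])(<-[c-]5([c]1(C)[c]2(C)[c]4(C)[c]53C)C)<-[n:4]1c(-c2[cH:6]cccc2)n2nc(-c3ccccc3)cc2nc1CC`

A: The organic partner is a fused pair of rings, a six-membered ring with three nitrogens sharing an edge with a five-membered ring, and it sits on rhodium through N4. `[Rh+2:3]<-1<-2<-3<-4([O:2]C(C)=[O:1])(<-[c-]5([c]1(C)[c]2(C)[c]4(C)[c]53C)C)<-[n:4]1c(-c2[cH:6]cccc2)n2nc(-c3ccccc3)cc2nc1CC>>[Rh+2:3]<-1<-2<-3<-45(<-[c-]6(C)[c]1(C)[c]2(C)[c]4([c]36C)C)(<-[n:4]1c(n2c(cc(n2)-c2ccccc2)nc1CC)-c1cccc[c:6]15)<-[O:2]=C(C)[OH:1]`

B: The source of the geometries and energies is a neural network potential named OrbMol v2. What else does the metal carry?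

A: At the start Rh3 holds pentamethylcyclopentadienyl and acetate. The acetate holds Rh3 through O2, and O1 points away from the metal. On the carbon beside N4 stands a phenyl group, with C6 at its ortho position and H6 on C6. The ethyl group sits on the other carbon beside N4.

B: Which atoms move?

A: By the drawing, Rh3-C6 and H6-O1 form, and C6-H6 breaks. What happens here is a carbon-hydrogen cleavage at rhodium in which a bound carboxylate takes the hydrogen. At the end, Rh3, N4, two carbons and C6 make up a new five-membered ring, and acetic acid hangs on the metal through O2.

B: Does C6 have far to travel?

A: At the start C6 is within reach of Rh3, a contact that is not drawn. At the saddle point Rh3-C6 is 2.23 Å; it is 2.62 Å at the start and 2.03 Å at the end.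

B: And the hydrogen in transit?

A: At the start C6-H6 is 1.09 Å, at the transition state 1.33 Å. H6-O1 is 1.33 Å at the saddle and 0.98 Å at the end. The angle C6-H6-O1 measures 165° at the transition state.

B: Does the acetate keep its hold on the metal?

A: Rh3-O2 runs from 2.04 Å at the start to 2.10 Å in the transition structure and to 2.18 Å at the end. The angle O2-Rh3-C6 measures 101° at the saddle point.

B: What is the bite of the new ring?

A: The angle N4-Rh3-C6 passes from 76° at the transition state to 78° at the end.

B: What is the charge of the system?

A: The complex holds one positive charge overall, and no counterion was included. OrbMol v2 imitates ωB97M-V/def2-TZVPD; a small network taught at that level on like steps corrected the electronic energies.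

B: Which form is the zero of energy?

A: The barrier starts from the form with one free carboxylate arm, not from the chelate. Counting starts at the starting form, in gas-phase electronic energy.

B: How tall is the barrier?

A: The hydrogen transfer takes a climb of 6.8 kcal/mol to the saddle point. The barrier is that of one starting conformer.

B: Where does the step finish?

A: The step ends 10.1 kcal/mol below its start.

B: What do these energies leave out?

A: Zero-point energy is not part of the electronic energies, while a hydrogen moves in this step.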